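Note to self on this one. The forecaster could see the structures, the bonds that change, the level, the medium and what was asked; it could see no number of the calculation. The step as drawn: `CC(C)(C1OCCO1)[c:9]1[n:1][s:3][c:6](=O)[o:4]1>>CC(C)(C1OCCO1)[C:9]#[N+:1][S-:3].O=[C:6]=[O:4]`. The step drawn here, read from left to right, is a loss of carbon dioxide from a 1,3,4-oxathiazol-2-one to a nitrile sulfide.

Read the left side first. The ring that opens has five atoms. Going round, it runs C9, N1, S3, C6, O4 and back to C9. So C9 sits between N1 and O4, and S3 sits between N1 and C6. C6 also bears a carbonyl oxygen. C9 carries a quaternary carbon with two methyl groups and a ring with two oxygens, and that whole substituent is the same on both sides of the arrow. Two bonds break, C9-O4 and S3-C6. One molecule goes in and two come out. C6 leaves with both its oxygens, and C6-O4 rises to a double bond. The chain left behind runs from C9 through N1 to S3, with C9 and N1 drawn triple-bonded, a formal plus on N1 and a formal minus on S3.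

The forecaster argued that the sulfur-carbon bond should be the longer and weaker of the two. The forecaster thought sulfur should carry the negative character of the nitrile sulfide well. So S3-C6 was expected to be stretched further at the transition state than C9-O4, and the forecaster pictured C9-O4 as a short bond at the start. It guessed a distance for each breaking bond. The forecaster judged that the saturated substituent on C9 would change the barrier only slightly. The forecaster reasoned that the release of carbon dioxide should pay for the loss of the ring only partway, and that the nitrile sulfide should be a high-energy fragment. The barrier was expected to be thermally accessible. The forecaster concluded that the transition state should be central. It pictured both bonds at a like stage of breaking and the fragments not yet formed.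

Now the calculation. How high is the climb? Energies next: energies are given in electronic energy at ωB97M-V/def2-TZVP//B3LYP-D3(BJ)/def2-SVP in the gas phase, unless something else is named, and a barrier is counted from the minimum at the reactant end of the path. For this ring opening the calculation gives a 38.8 kcal/mol barrier in electronic energy above the minimum at the reactant end of the path at ωB97M-V/def2-TZVP//B3LYP-D3(BJ)/def2-SVP in the gas phase. The blind forecast of 32.0 kcal/mol for the barrier in electronic energy above the minimum at the reactant end of the path at ωB97M-V/def2-TZVP//B3LYP-D3(BJ)/def2-SVP in the gas phase lies 6.8 kcal/mol under the calculated value. For the step as a whole there is a 15.5 kcal/mol reaction energy in electronic energy between the minima at the two ends of the path at ωB97M-V/def2-TZVP//B3LYP-D3(BJ)/def2-SVP in the gas phase.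

How far do the ring bonds stretch? The optimised structures have C9-O4 measuring 1.37 Å at the reactant end of the path, and then C9-O4 measuring 2.06 Å at the transition state. The forecast of 1.90 Å for C9-O4 is 0.16 Å shorter than the calculated value. On the sulfur side the same structures have S3-C6 measuring 1.79 Å at the reactant end of the path, and then S3-C6 measuring 2.16 Å at the transition state. As for this second distance, the forecast of 2.25 Å for S3-C6 is 0.09 Å longer than the calculated value and counts as a hit. The guess that S3-C6 would be stretched further does not hold: it remains the longer bond, but C9-O4 has lengthened more.

Distances are one measure, bond orders another. The charges are IAO charges and the bond orders are of Wiberg's kind, in the IAO basis, at B3LYP-D3(BJ)/def2-SVP. The saddle point carries a bond order of 0.27 for C9-O4 at the transition state and a bond order of 0.55 for S3-C6. In the same structure the computed values include a bond order of 2.28 for C9-N1 and a bond order of 1.54 for C6-O4. Around the departing carbon, the path has a charge of 0.36 e on C6 at the reactant end of the path and then a charge of 0.50 e on C6 at the transition state. Its ring oxygen carries a charge of -0.29 e on O4 at the reactant end of the path, and then a charge of -0.44 e on O4 at the transition state.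

How far has each breaking bond come? C9-O4 has made 74% of its change in bond order, and S3-C6 has made 48% of its change in bond order. The two bonds are less alike in their stage of breaking than the forecaster pictured. On average the two breaking bonds stand at 61% of their change in bond order. The calculation assigns a synchronicity of 0.79 at the transition state. At the transition state, S3-C6 is less advanced than C9-O4. On the sequence, along the path C9-O4 changes before S3-C6. The path has a single stage. For the overall look of the saddle point, the blind forecast that the transition state would be central does not hold: this is a late transition state.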